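`[H]/N=[C:9](\N)[CH2:1][N:3](C)[CH2:4]O`

C9 is the amidine carbon: it carries an imino group and an amino group, and its third neighbour is C1. C1 is a methylene carbon that links C9 to the tertiary amine nitrogen N3. N3 bears a methyl group, C1 and C4. C4 is a hydroxymethyl carbon: it has a hydroxyl group and two hydrogens, one of them named H4. Along the chain, H4 sits four bonds from C9.

The step as drawn: `[H]/N=[C:9](\N)[CH2:1][N:3](C)[CH2:4]O>>C[N+:3]([CH-:4]O)=[CH2:1].[H]/N=[CH:9]\N`.

The steps of its class are taken from two public data sets and computed anew: those in which the same pattern of bonds between the same elements forms, breaks and changes in order.

Reading the two sides against each other, one molecule goes in and two come out, with no second reagent. C1-C9 breaks, and that cuts the chain between the amidine carbon and the methylene carbon. C4-H4 breaks as well, and C9-H4 forms in the same step: H4 leaves the carbon that bears the hydroxyl group and ends up on the amidine carbon. C9 keeps both of its nitrogen groups, so the fragment holding it is formamidine, with the former H4 in the place where C1 stood. The other fragment holds C1, N3 and C4, and it is neutral overall with two formal charges as drawn. N3 carries a formal positive charge and a double bond to C1, now a terminal methylene. C4 carries a formal negative charge, with the hydroxyl group and one hydrogen left on it. The C4-N3 bond is drawn single on both sides.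

Geometries from B3LYP-D3(BJ)/def2-SVP; on them electronic energies in the gas phase, barriers from the minimum at the reactant end of the path.

+0.7 kcal/mol: by so much this step's barrier moves from M06-2X/def2-TZVP, 76.2 kcal/mol, to ωB97M-V/def2-TZVP, 76.9 kcal/mol.

That move has a median of +0.3 kcal/mol in its class (48 steps computed alike) and runs from -0.4 kcal/mol to +1.1 kcal/mol in eight of ten: this step lies inside that span.

Between M06-2X/def2-TZVP and ωB97M-V/def2-TZVP the class's median move is small, +0.3 kcal/mol: on a next step of this class computed alike it is the allowance that counts: 0.8 kcal/mol around the barrier at M06-2X/def2-TZVP with the median added, as in eight of ten or more of these steps.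

For this step too the sum came within the allowance: 76.5 kcal/mol, 0.4 kcal/mol from its barrier at ωB97M-V/def2-TZVP; taken as it is, the barrier at M06-2X/def2-TZVP misses that at ωB97M-V/def2-TZVP by 0.7 kcal/mol; this step is one of the 48 steps counted.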